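`C[C:2](c1ccc(Cl)cc1)=[CH2:4].C[C:6](=[O:8])[O:9][OH:7]`

C2 carries a methyl group and a para-chlorophenyl ring, while C4, at the other end of the double bond, is a methylene end. On the second molecule, O7 is the outer oxygen of the peroxy unit and carries H7. O9 joins it to the carbonyl carbon C6, which also bears the carbonyl oxygen O8 and a methyl group. Drawn in full, the reaction is `C[C:2](c1ccc(Cl)cc1)=[CH2:4].C[C:6](=[O:8])[O:9][OH:7]>>C[C@:2]1(c2ccc(Cl)cc2)[CH2:4][O:7]1.C[C:6]([OH:8])=[O:9]`. As drawn, from left to right, this step is an epoxidation of an alkene by a peracid (the Prilezhaev reaction).

Which bonds must change? C4-O7 and C2-O7 form, so O7 ends up bridging C2 and C4 in a ring. C4-C2 drops to a single bond. H7 moves over: O7-H7 breaks and H7-O8 forms. O7-O9 breaks as well, and O8 and O9 stay on C6 in acetic acid. There C6-O8 drops to a single bond and O9-C6 rises to a double bond.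

What should one expect from these structures? The forecaster reasoned that the methyl and aryl groups on C2 would lower the barrier, and that the chlorine would nudge it back up. The forecaster expected the proton shift to run with the delivery of O7, and it reasoned that C2-O7 and O7-H7 would change together. The forecaster judged that O7-O9 would be only partly stretched at the transition state, and that this transition state would be early. The path should run in a single stage, with no plateau.

For everything below, barriers are counted from the complex of the two partners; unless something else is named they are given in electronic energy, in the gas phase, at B3LYP-D3(BJ)/def2-SVP. For the bonds, by bond order is meant the Wiberg bond order in the IAO basis.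

Where do the atoms around O7 stand at the start of the stretch? 2% into the stretch of the path in which the bonds change, the electronic energy at B3LYP-D3(BJ)/def2-SVP in the gas phase stands at 12.7 kcal/mol above the complex of the two partners; C4-O7 is 2.31 Å long (bond order 0.07), C2-O7 is 2.58 Å long (0.04), H7-O8 is 1.74 Å long (0.10), O7-H7 is 0.99 Å long (0.75), O7-O9 is 1.51 Å long (0.89).

Where does the transition state lie? The transition state comes at 29% of the stretch of the path in which the bonds change. The bonds at O7 and H7 are the ones to read there: 29% into the stretch of the path in which the bonds change, the electronic energy at B3LYP-D3(BJ)/def2-SVP in the gas phase stands at 21.0 kcal/mol above the complex of the two partners; C4-O7 is 1.96 Å long (bond order 0.38), C2-O7 is 2.33 Å long (0.17), H7-O8 is 1.67 Å long (0.13), O7-H7 is 1.00 Å long (0.73), O7-O9 is 1.83 Å long (0.52). On its position, the blind forecast that the transition state would be early holds: judged by how far the bond changes have come at the transition state, 25% on average (under 40% early, over 60% late), the transition state is early; the per cent of the stretch says where it lies on the way, which is another measure.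

How high is this pass? The calculation arrives at a 30.3 kcal/mol barrier in electronic energy above the complex of the two partners at ωB97M-V/def2-TZVP//B3LYP-D3(BJ)/def2-SVP in the gas phase. Beside it stands a 21.0 kcal/mol barrier in electronic energy above the complex of the two partners at B3LYP-D3(BJ)/def2-SVP in the gas phase. The blind forecast of 14.0 kcal/mol for the barrier in electronic energy above the complex of the two partners at B3LYP-D3(BJ)/def2-SVP in the gas phase was 7.0 kcal/mol too low.

Do the bonds change together or one after the other? Along the path C4-O7 changes before C2-O7, and along the path O7-H7 lags behind O7-O9. C4-O7 reaches half of its change at 34% of the stretch of the path in which the bonds change, and C2-O7 reaches half of its change at 76% of that stretch. For H7, along the path H7-O8 and O7-H7 change together. On C2-O7 and O7-H7, the blind forecast that the two bonds would change together along the path is one that the numbers lean against: at the transition state the bond orders put C2-O7 ahead, though the two bonds do not differ by enough on every measure for a firm call.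

How many stages does the path run through? The forecast that the path would run in one stage holds: the path runs in one stage.

How much remains? At 29% of the stretch of the path in which the bonds change the path is not yet at its end: the energy there lies 73.8 kcal/mol above the minimum at the product end of the path. The calculation gives a reaction energy in electronic energy between the minima at the two ends of the path at B3LYP-D3(BJ)/def2-SVP in the gas phase that comes to -52.8 kcal/mol.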